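Start with the two partners as you would draw them on a whiteboard. The sulfine `N#CC[C:8](CC#N)=[S+:4][O-:1]` has two cyanomethyl groups on its carbon C8. C8 is double-bonded to the sulfur S4, and S4 carries the oxygen O1, with a formal plus on sulfur and a formal minus on oxygen. The alkyne `[CH:6]#[C:3]CC(F)(F)F` has a trifluoroethyl group on C3 and a plain hydrogen on C6. One methylene stands between C3 and the trifluoromethyl group.

Anyone planning this cycloaddition sees one fork. C8 and O1 are the two ends that must reach the alkyne, and the alkyne offers two different carbons. Either way a five-membered ring of S4, O1 and three carbons closes, C8-S4 drops to a single bond, and the triple bond drops to a double bond. On the substituted carbon at oxygen path, C8-C6 forms and O1-C3 forms, giving `N#CC[C:8]1(CC#N)[CH:6]=[C:3](CC(F)(F)F)[O:1][S:4]1`, with the trifluoroethyl group on the ring carbon bonded to oxygen. On the substituted carbon at carbon path, C8-C3 forms and O1-C6 forms, giving `N#CC[C:8]1(CC#N)[S:4][O:1][CH:6]=[C:3]1CC(F)(F)F`, with the trifluoroethyl group on the ring carbon next to C8. With atom labels, the two reactions are `N#CC[C:8](CC#N)=[S+:4][O-:1].FC(F)(F)C[C:3]#[CH:6]>>N#CC[C:8]1(CC#N)[S:4][O:1][C:3](CC(F)(F)F)=[CH:6]1` and `N#CC[C:8](CC#N)=[S+:4][O-:1].FC(F)(F)C[C:3]#[CH:6]>>N#CC[C:8]1(CC#N)[S:4][O:1][CH:6]=[C:3]1CC(F)(F)F`.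

From the drawings alone one would look at what the groups on the reacting atoms would do to each other. The forecaster reasoned that the two cyanomethyl groups on C8 would press against the trifluoroethyl arm if C8 bonded to C3. Joining C8 to C6 should avoid that and should send the small oxygen to C3. The forecaster argued that the oxygen end would prefer C3, with electron density drawn from it by the fluorinated arm. It reasoned that C8 should bond to C6, where the occupied orbital of the alkyne was thought to be larger. The forecaster expected that both effects would point the same way and that the substituted carbon at oxygen path would have the lower barrier. The forecaster guessed a figure for the gap between the two barriers as well.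

Barriers are counted from the separated molecules; unless something else is named they are given in electronic energy, in the gas phase, at ωB97M-V/def2-TZVP//B3LYP-D3(BJ)/def2-SVP. On the order of the two paths, the blind forecast that the substituted carbon at oxygen path would have the lower barrier holds: the barrier in electronic energy above the separated molecules at ωB97M-V/def2-TZVP//B3LYP-D3(BJ)/def2-SVP in the gas phase on the substituted carbon at oxygen path, 19.9 kcal/mol, is lower than that on the substituted carbon at carbon path, 23.0 kcal/mol. The blind forecast of 2.5 kcal/mol for the gap by which the substituted carbon at oxygen path would lie below the other, both barriers taken in electronic energy above the separated molecules at ωB97M-V/def2-TZVP//B3LYP-D3(BJ)/def2-SVP in the gas phase, came out 0.6 kcal/mol too small, which counts as a hit.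

Now follow each path to its saddle point. At the transition state of each path the reacting atoms form a ring of five atoms. To see how far the new bonds have come there, a measure is needed: bond orders are Wiberg bond orders in the IAO basis, at B3LYP-D3(BJ)/def2-SVP. C8-C6 has made 35% of its change in bond order at the transition state of the substituted carbon at oxygen path, and O1-C3 has made 23% of its change in bond order. The other path pairs the atoms the opposite way round. C8-C3 has made 31% of its change in bond order at the transition state of the substituted carbon at carbon path, and O1-C6 has made 29% of its change in bond order.

Putting the two paths side by side, the substituted carbon at oxygen path is favoured over the substituted carbon at carbon path, of the paths computed, and the barrier in electronic energy above the separated molecules at ωB97M-V/def2-TZVP//B3LYP-D3(BJ)/def2-SVP in the gas phase of the substituted carbon at carbon path lies 3.1 kcal/mol above that of the substituted carbon at oxygen path.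

What tells the two saddle points apart? Start with how far each has come overall. The mean share of their change in bond order that the two forming bonds have made at the transition state of the substituted carbon at oxygen path, 29%, and that at the transition state of the substituted carbon at carbon path, 30%, are about the same. Next, how evenly do the two new bonds grow on each path? The synchronicity at the transition state of the substituted carbon at oxygen path, 0.79, is smaller than that at the transition state of the substituted carbon at carbon path, 0.96. Turning to the second path alone, at the transition state of the substituted carbon at carbon path, C8-C3 and O1-C6 are about equally far along. As for the place of the saddle point on the way to the ring, the transition state is early in both paths.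

Now the products, whose rings differ in where the trifluoroethyl group sits. The reaction energy in electronic energy between the separate, relaxed molecules of the two sides at ωB97M-V/def2-TZVP//B3LYP-D3(BJ)/def2-SVP in the gas phase on the substituted carbon at oxygen path, -55.8 kcal/mol, is lower than that on the substituted carbon at carbon path, -53.5 kcal/mol. One last pair of barriers remains to be set beside the first. The barrier in electronic energy above the separated molecules at B3LYP-D3(BJ)/def2-SVP in the gas phase on the substituted carbon at oxygen path, 10.2 kcal/mol, is lower than that on the substituted carbon at carbon path, 12.4 kcal/mol.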